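The bonds to be made and broken can all be read off the atom labels in this reaction: `O=[C:8]1[CH2:9][CH:1]=[C:5](Cl)[C@H:7](c2ccccc2)[O:6]1>>O=[C:8]=[O:6].Cl/[C:5]([CH:1]=[CH2:9])=[CH:7]\c1ccccc1`. The step drawn here, read from left to right, is a retro-hetero-Diels-Alder loss of carbon dioxide from a 3,6-dihydro-2-pyranone to a diene. C9-C8 and C7-O6 are the two bonds that break, and no new bond joins atoms that were apart. On the left stands one molecule, a six-membered ring of five carbons and one oxygen. Going round the ring one meets C8, C9, C1, C5, C7 and O6, and O6 is bonded back to C8. C8 is the carbonyl carbon: it bears a doubly bonded oxygen outside the ring and is singly bonded to O6 and C9. C9 is a methylene carbon with two hydrogens, lying between C8 and C1. C1 bears one hydrogen and is joined to C5 by the one carbon-carbon double bond of the ring. C5 carries the chlorine. C7 is a saturated stereocentre bearing one hydrogen and the phenyl group, and it links C5 to O6. Neither the bond to chlorine nor the bond to the phenyl group is among those that change. On the right stand two molecules. C8 leaves with its two oxygens as carbon dioxide, and O6-C8 rises to a double bond. The other product is the open-chain diene: C9-C1 and C5-C7 each rise to a double bond, and C1-C5 drops to a single bond. In it C9 is a methylene end, C5 bears the chlorine, and C7 bears its hydrogen and the phenyl group.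

Barriers from the reactant at its lowest located minimum, in electronic energy, in the gas phase, on geometries optimised at B3LYP-D3(BJ)/def2-SVP. From B3LYP-D3(BJ)/def2-SVP to B3LYP-D3(BJ)/def2-TZVP this step's barrier goes from 35.0 kcal/mol to 31.2 kcal/mol: by -3.8 kcal/mol. Its class, 476 steps computed alike, has a median of -2.9 kcal/mol for that change, with eight of ten from -3.5 kcal/mol to -2.3 kcal/mol: this step lies under the lower end of that span. In eight of ten or more of these steps the class's median, added to the barrier at B3LYP-D3(BJ)/def2-SVP, gave the barrier at B3LYP-D3(BJ)/def2-TZVP to within 0.6 kcal/mol: on a next step of the class computed alike allow for that much. This step's own sum, 32.1 kcal/mol, misses its barrier at B3LYP-D3(BJ)/def2-TZVP by 0.9 kcal/mol: more than the allowance. With the geometries unchanged, a better level, ωB97M-V/def2-TZVP, gives this step a barrier of 42.6 kcal/mol.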